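Reading the groups off `[CH:8]#[N+:1][NH-:6].c1csc([CH:9]=[O:2])c1>>c1csc([C@@H:9]2[NH:6][N:1]=[CH:8][O:2]2)c1`: the nitrile imine has just hydrogens on its two ends, and the carbonyl carbon of the other partner has a thiophene ring on it. The step drawn here, read from left to right, is a 1,3-dipolar cycloaddition of a nitrile imine to a carbonyl group.

Now the pieces, for later me. `[CH:8]#[N+:1][NH-:6]` is a chain of three heavy atoms, C8, N1 and N6. C8 carries one hydrogen and is tied to N1 by a triple bond. N1 has the formal positive charge and no hydrogen. N6 has the formal negative charge and one hydrogen, and a single bond joins it to N1. `c1csc([CH:9]=[O:2])c1` is an aldehyde: C9 is double-bonded to O2, carries one hydrogen, and is attached to the thiophene ring at the ring carbon next to sulfur. That ring has five members, four carbons and one sulfur, and none of its bonds is on the list of changes.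

Pairing of the ends: C8 meets O2, and N6 meets C9. Two bonds form, C8-O2 and N6-C9. O2-C9 drops to a single bond. C8-N1 drops to a double bond. No bond breaks as drawn, and every hydrogen stays on its atom. At the saddle point the reacting atoms form a ring of five atoms.

New in `c1csc([C@@H:9]2[NH:6][N:1]=[CH:8][O:2]2)c1` is a five-membered ring running C9, N6, N1, C8, O2. C9 is now a stereocentre bearing hydrogen, the thiophene ring, N6 and O2. N6 keeps its hydrogen, C8 keeps its hydrogen, and the formal charges are gone.

On geometries from B3LYP-D3(BJ)/def2-SVP throughout: electronic energies in the gas phase, with barriers from the separated molecules. At B3LYP-D3(BJ)/def2-SVP this step's barrier is 6.2 kcal/mol, at ωB97M-V/def2-TZVP 8.2 kcal/mol: a move by +2.0 kcal/mol. Of its class 39 steps are computed alike: for them that move has a median of +2.4 kcal/mol, and eight of ten lie between +1.5 kcal/mol and +4.5 kcal/mol: this step lies inside that span. A next step of this class computed alike: its barrier at B3LYP-D3(BJ)/def2-SVP plus the class's median, give or take 2.1 kcal/mol, is what to expect at ωB97M-V/def2-TZVP: it held in eight of ten or more of these steps. For this step the sum is 8.6 kcal/mol and the barrier at ωB97M-V/def2-TZVP 8.2 kcal/mol: 0.4 kcal/mol apart, within the allowance; with nothing added the two barriers lie 2.0 kcal/mol apart; this step is itself among the 39 steps counted.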